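To be made in `CC[C:7]#[N+:8][CH2-:4].CN(C)[C:9]#[N:5]>>CC[C:7]1=[N:8][CH2:4][N:5]=[C:9]1N(C)C` are two bonds, C7-C9 and C4-N5. As drawn, from left to right, this step is a 1,3-dipolar cycloaddition of a nitrile ylide to a cyano group. The ylide is a chain of three atoms, C7, N8 and C4. C7 carries an ethyl group and is joined to N8 by a triple bond; N8 bears the formal positive charge, and the methylene carbon C4 attached to it bears the formal negative charge. The partner is dimethylcyanamide, whose cyano carbon C9 carries a dimethylamino group and is joined by a triple bond to the terminal nitrogen N5. The ethyl-bearing end of the ylide, C7, meets the cyano carbon C9, and the methylene end, C4, meets N5. New in the product is a neutral five-membered ring of C7, N8, C4, N5 and C9, in which C9-N5 is drawn as a double bond, as is the link between C7 and N8. C7 now bears the ethyl group, C9 the dimethylamino group, and C4 two hydrogens between the two ring nitrogens. Gas phase, electronic energies, barriers from the separated molecules; the geometries come from B3LYP-D3(BJ)/def2-SVP. -5.7 kcal/mol: by so much this step's barrier moves from B3LYP/def2-SVP, 11.7 kcal/mol, to B3LYP-D3(BJ)/def2-SVP, 6.0 kcal/mol. In its class 34 steps are computed alike, median move -6.2 kcal/mol; between -8.2 kcal/mol and -5.1 kcal/mol fall eight of ten moves: this step lies inside that span. The class's median added to the barrier at B3LYP/def2-SVP estimates the barrier at B3LYP-D3(BJ)/def2-SVP for a next step computed alike, 2.0 kcal/mol being the allowance: no fewer than eight of ten counted steps lay within the allowance. With nothing added this step's barriers at B3LYP/def2-SVP and at B3LYP-D3(BJ)/def2-SVP lie 5.7 kcal/mol apart; the sum with the median is 5.5 kcal/mol, 0.5 kcal/mol the distance left: within the allowance. This step is itself among the 34 steps counted.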